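`N#C[C@@H:2]1[C:7](=O)[CH:5]=[C:1]1Oc1ccccc1`

The reactant holds a four-membered ring of carbon atoms. C2 is saturated and bears the cyano group and one hydrogen. C7, its neighbour, is the carbonyl carbon. C1 bears the phenoxy group and is doubly bonded to C5, which carries one hydrogen. The step as drawn is `N#C[C@@H:2]1[C:7](=O)[CH:5]=[C:1]1Oc1ccccc1>>N#C/[CH:2]=[C:1](/Oc1ccccc1)[CH:5]=[C:7]=O`. The C7-C2 bond breaks, C1-C2 rises to a double bond, C7-C5 rises to a double bond, and C5-C1 drops to a single bond. As drawn, from left to right, this step is an electrocyclic ring opening of a cyclobutenone to a vinylketene.

From the structures alone, opening the small ring should help the step. The forecaster reasoned that the carbonyl carbon next to the breaking bond could readily become cumulated. It expected the aryloxy group on C1 to lower the barrier a little. It thought the cyano group on C2 would offer the transition state little stabilization. For the energy of the whole step, opening the ring and gaining conjugation would roughly balance the lost sigma bond and the change from ketone to ketene. The forecaster reasoned that the ketene would stay less stable than the cyclic ketone even with the added conjugation. It expected the step to run uphill.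

For the energies, the level is ωB97M-V/def2-TZVP//B3LYP-D3(BJ)/def2-SVP in the gas phase and the energies are given in electronic energy, unless something else is named; a barrier is counted from the minimum at the reactant end of the path. The opening faces a 21.0 kcal/mol barrier in electronic energy above the minimum at the reactant end of the path at ωB97M-V/def2-TZVP//B3LYP-D3(BJ)/def2-SVP in the gas phase. On the height of the climb, the blind forecast of 26.0 kcal/mol for the barrier in electronic energy above the minimum at the reactant end of the path at ωB97M-V/def2-TZVP//B3LYP-D3(BJ)/def2-SVP in the gas phase lies 5.0 kcal/mol over the calculated value.

The kind of energy comes next. Zero-point energy gives the saddle point a 19.6 kcal/mol barrier in electronic energy with zero-point energy above the minimum at the reactant end of the path at ωB97M-V/def2-TZVP//B3LYP-D3(BJ)/def2-SVP in the gas phase. Enthalpy gives it a 19.6 kcal/mol barrier in enthalpy above the minimum at the reactant end of the path at ωB97M-V/def2-TZVP//B3LYP-D3(BJ)/def2-SVP in the gas phase. The harmonic treatment of the vibrations brings a 19.8 kcal/mol barrier in free energy (harmonic, 1 atm) above the minimum at the reactant end of the path at ωB97M-V/def2-TZVP//B3LYP-D3(BJ)/def2-SVP in the gas phase. The separate treatment of low modes brings a 19.7 kcal/mol barrier in free energy (low modes after Grimme, 1 atm) above the minimum at the reactant end of the path at ωB97M-V/def2-TZVP//B3LYP-D3(BJ)/def2-SVP in the gas phase. The standard state of a dissolved species is an ideal solution at unit molar concentration, where that of a gas is a fixed pressure. On the molar scale the harmonic route yields a 19.8 kcal/mol barrier in free energy (harmonic, 1 M) above the minimum at the reactant end of the path at ωB97M-V/def2-TZVP//B3LYP-D3(BJ)/def2-SVP in the gas phase. The low-mode route on that scale yields a 19.7 kcal/mol barrier in free energy (low modes after Grimme, 1 M) above the minimum at the reactant end of the path at ωB97M-V/def2-TZVP//B3LYP-D3(BJ)/def2-SVP in the gas phase.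

The level of theory can be varied on the same geometries. With the saddle point and the minima on both sides kept as optimised at B3LYP-D3(BJ)/def2-SVP, the barrier in electronic energy above the minimum at the reactant end of the path in the gas phase comes to 18.1 kcal/mol at B3LYP-D3(BJ)/def2-SVP, 20.5 kcal/mol at M06-2X/def2-TZVP, 21.4 kcal/mol at PBE0-D3(BJ)/def2-SVP, 19.5 kcal/mol at PBE0-D3(BJ)/def2-TZVP and 21.0 kcal/mol at ωB97M-V/def2-TZVP. Level by level, set against B3LYP-D3(BJ)/def2-SVP, M06-2X/def2-TZVP//B3LYP-D3(BJ)/def2-SVP raises the barrier, counted from the minimum at the reactant end of the path, by 2.4 kcal/mol, both in electronic energy in the gas phase. In the same way, set against B3LYP-D3(BJ)/def2-SVP, PBE0-D3(BJ)/def2-SVP//B3LYP-D3(BJ)/def2-SVP raises the barrier, counted from the minimum at the reactant end of the path, by 3.3 kcal/mol, both in electronic energy in the gas phase. Likewise, set against B3LYP-D3(BJ)/def2-SVP, PBE0-D3(BJ)/def2-TZVP//B3LYP-D3(BJ)/def2-SVP raises the barrier, counted from the minimum at the reactant end of the path, by 1.4 kcal/mol, both in electronic energy in the gas phase.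

Continuum media come last. Here, going from the gas phase to a conductor-like polarizable continuum model of acetonitrile at B3LYP-D3(BJ)/def2-SVP, in electronic energy, moves the barrier, counted from the minimum at the reactant end of the path, by 0.0 kcal/mol, which counts as about the same. With the second model of that medium, going from the gas phase to the SMD (solvation model based on density) continuum model of acetonitrile at B3LYP-D3(BJ)/def2-SVP, in electronic energy, moves the barrier, counted from the minimum at the reactant end of the path, by 0.3 kcal/mol, which counts as about the same. For the other medium, going from the gas phase to a conductor-like polarizable continuum model of toluene at B3LYP-D3(BJ)/def2-SVP, in electronic energy, moves the barrier, counted from the minimum at the reactant end of the path, by 0.0 kcal/mol, which counts as about the same. Its second model completes the set: going from the gas phase to the SMD (solvation model based on density) continuum model of toluene at B3LYP-D3(BJ)/def2-SVP, in electronic energy, moves the barrier, counted from the minimum at the reactant end of the path, by 0.5 kcal/mol, which counts as about the same.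

What remains is where the step leads. The opening shows a -6.2 kcal/mol reaction energy in electronic energy between the minima at the two ends of the path at B3LYP-D3(BJ)/def2-SVP in the gas phase. It also shows a -2.5 kcal/mol reaction energy in electronic energy between the minima at the two ends of the path at ωB97M-V/def2-TZVP//B3LYP-D3(BJ)/def2-SVP in the gas phase. The blind forecast of 3.0 kcal/mol for the reaction energy in electronic energy between the minima at the two ends of the path at ωB97M-V/def2-TZVP//B3LYP-D3(BJ)/def2-SVP in the gas phase lies 5.5 kcal/mol over the calculated value.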